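`C/[N+:8]([CH2-:3])=[CH:7]\C#N.C[CH:1]=[CH2:5]>>C[N:8]1[CH2:3][CH2:5][C@H:1](C)[C@H:7]1C#N`

`C/[N+:8]([CH2-:3])=[CH:7]\C#N.N#CC[CH:1]=[CH2:5]>>C[N:8]1[CH2:3][CH2:5][C@H:1](CC#N)[C@H:7]1C#N`

Taken from left to right as drawn, the one reaction is a 1,3-dipolar cycloaddition of an azomethine ylide to an alkene and so is the other.

One change separates the two drawings: the methyl member carries a methyl group on C1, the cyanomethyl member a cyanomethyl group on C1. Left-hand side of each: two separate molecules. One is the azomethine ylide, with the positive charge on N8, the negative charge on C3 and a double bond between N8 and C7. The other is the alkene, with its double bond between C1 and C5, and this is the partner that differs. Right-hand side of each: one neutral molecule. It contains a five-membered ring with one nitrogen in it. Going round from the nitrogen: N8, C3, C5, C1, C7, back to N8. New on the right are two bonds, C7-C1 and C3-C5. C1-C5 drops to a single bond. The double bond between N8 and C7 is a single bond on the right as well, and the charges on N8 and C3 are gone. On the left the changed group stands on C1, an alkene carbon, so it sits directly on an atom whose bonds change. On the right it stands on C1 again, now a ring carbon bonded to C7 and C5. In the cyanomethyl member the group's methylene carbon is the atom bonded to C1, and its cyano carbon lies two bonds from C1, on both sides.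

In the solvent model no structure is relaxed again: reactants and products stand as optimised in the gas phase; right-hand side less left-hand side, taken between the separate, relaxed molecules of the two sides: that is either member's reaction energy; which member has the lower, that is the more negative, reaction energy is said only for differences above 1.0 kcal/mol; what is compared throughout is the electronic reaction energy at B3LYP-D3(BJ)/def2-SVP.

The methyl member has a reaction energy of -57.7 kcal/mol in the gas phase, the cyanomethyl member one of -58.8 kcal/mol; the two differ by 1.1 kcal/mol, with the cyanomethyl member the lower.

The reaction energies in a conductor-like polarizable continuum model of toluene are -55.2 kcal/mol (the methyl member) and -56.3 kcal/mol (the cyanomethyl member), so that the cyanomethyl member lies 1.1 kcal/mol lower.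

Subtracting the methyl member's reaction energy from the cyanomethyl member's gives the energy of a formal exchange: the cyanomethyl member's reaction forwards, the methyl member's backwards.

As the medium changes, the methyl member's reaction energy shifts by +2.5 kcal/mol, the cyanomethyl member's by +2.5 kcal/mol; the difference is -1.1 kcal/mol both times: unchanged to the tenth.

Within the class (381 counted pairs from 354 reactions), a reaction energy shifts by 2.3 kcal/mol in the median, a difference by 0.3 kcal/mol (sizes only); eight in ten differences change by 0.5 kcal/mol at most; ranking is possible in the gas phase for 298 pairs: in the conductor-like model of toluene the ranking comes out the same in 288, opposite in none, too close to call in 10; this pair is part of that count.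

For a pair of the class that was not counted, take the difference in the conductor-like model of toluene to be its value in the gas phase: within 0.5 kcal/mol of that value eight times out of ten; in 288 of the 298 ranked pairs the lower member stays the same; one reaction energy alone shifts by 2.3 kcal/mol in the median, at least double the 0.3 kcal/mol of a difference; the 0.5 kcal/mol reflects how the differences scatter, not how accurate the continuum model is.

The rule holds exactly here: the difference is the same to the tenth at both settings; the cyanomethyl member stays the lower member, in the gas phase and in the conductor-like model of toluene.

How often such an estimate holds was counted on some computed cases of the class; for further cases it may hold less often.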